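The bonds that have to be made and broken are named by the atom labels of the reaction as drawn: `CC(=O)O[C:4]1=[CH:7][CH2:6][O:9][C:1](=O)[CH2:5]1>>CC(=O)O[C:4]([CH:7]=[CH2:6])=[CH2:5].O=[C:1]=[O:9]`. As drawn, from left to right, this step is a retro-hetero-Diels-Alder loss of carbon dioxide from a 3,6-dihydro-2-pyranone to a diene.

The reactant is a cyclic ester, a six-membered ring of five carbons and one oxygen. Read round the ring, the atoms run C1, C5, C4, C7, C6, O9, and O9 is joined back to C1. C1 is the carbonyl carbon of the ring ester: it bears a doubly bonded oxygen that carries no label, and its two ring bonds are single bonds to O9 and C5. C5 is a methylene carbon between C1 and C4. C4 and C7 are the two ends of the one double bond in the ring. C4 bears the acetoxy group through that group's ester oxygen, and C7 bears one hydrogen. C6 is a second methylene carbon, between C7 and O9. No bond inside the acetoxy group changes.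

Two bonds break: C5-C1 breaks and C6-O9 breaks. Both are single bonds of the ring. They divide it into two fragments: the unit of C1 and O9 on one side, the four-carbon chain C5, C4, C7, C6 on the other. No bond forms between atoms that were unbonded in the reactant. In the chain, C4-C7 drops to a single bond, C5-C4 rises to a double bond, and C7-C6 rises to a double bond. The new diene has methylene ends at C5 and C6, with the acetoxy group on C4. O9-C1 rises to a double bond, and C1 now bears two doubly bonded oxygens as carbon dioxide.

Both barriers count from the reactant at its lowest located minimum, at B3LYP-D3(BJ)/def2-SVP in the gas phase, with geometries and harmonic frequencies of that level; in this class one molecule passes through the saddle point. The energy that vibrations keep at absolute zero, the zero-point energy, differs between starting point and saddle point: that difference is added. This reaction's barrier: 38.0 kcal/mol in electronic energy, 35.5 kcal/mol with zero-point energy; the correction is -2.5 kcal/mol. Four in five of 491 counted reactions of the class show a correction from -2.8 kcal/mol to -2.1 kcal/mol, median -2.5 kcal/mol. Among these reactions a correction of -2.5 kcal/mol brought the electronic barrier to the one with zero-point energy, within a margin of 0.4 kcal/mol, in at least four cases in five. For this reaction the median correction gives 35.5 kcal/mol, the computed barrier 35.5 kcal/mol: a gap of 0.0 kcal/mol, inside the margin.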